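`[H]/N=[CH:3]/[C:5](N)=[CH:9]/N`

Bonds to make and break: C9-H3 and C3-H3, in `[H]/N=[CH:3]/[C:5](N)=[CH:9]/N>>N=[C:3]=[C:5](N)[CH2:9]N`. What changes in this step is this: a carbon-hydrogen bond forms, a carbon-hydrogen bond breaks, a carbon-carbon single bond becomes a double bond and a carbon-carbon double bond becomes a single bond; the class of this step holds steps that start from one molecule, taken from a public data set and computed anew, that share one pattern of such changes with it. Membership goes by the changing bonds and by which of them share an atom, not by what else the molecule bears; the largest member has 8 non-hydrogen atoms. The reactant is an open chain of three carbons, C3, C5 and C9, with a nitrogen on each, a neutral molecule with no formal charge anywhere and no ring as drawn. C3 is the imine carbon: it holds H3, a double bond to a nitrogen that bears its own hydrogen, and a single bond to C5. C5 holds an amino group and has its double bond to C9. C9 holds an amino group and one hydrogen of its own. H3 is the atom in transit. C3 and C9 are the two ends of the chain, each bonded to C5, and H3 crosses from one end to the other. C3-H3 breaks and C9-H3 forms. C5-C3 rises to a double bond and C5-C9 drops to a single bond. At the saddle point the reacting atoms C3, C5, C9 and H3 make a ring of four atoms. The product is a ketenimine: C3 now bears two double bonds and no hydrogen, and C9 is a methylene carbon bearing the former H3, its original hydrogen and its amino group. Geometries from B3LYP-D3(BJ)/def2-SVP; on them electronic energies in the gas phase, barriers from the minimum at the reactant end of the path. This step's barrier reads 69.5 kcal/mol at B3LYP-D3(BJ)/def2-SVP and 73.0 kcal/mol at ωB97M-V/def2-TZVP, a move by +3.5 kcal/mol. The class's own record, 194 steps computed alike: a median move of +2.6 kcal/mol, eight of ten from +1.6 kcal/mol to +4.5 kcal/mol: this step lies inside that span. For a next step computed alike expect the barrier at ωB97M-V/def2-TZVP within 1.9 kcal/mol of its barrier at B3LYP-D3(BJ)/def2-SVP plus the class's median: it held in eight of ten or more of these steps. If nothing is added, this step's barrier at B3LYP-D3(BJ)/def2-SVP is 3.5 kcal/mol off the one at ωB97M-V/def2-TZVP; with the median added the sum reads 72.1 kcal/mol and misses by 0.9 kcal/mol: within the allowance. The 194 steps counted include this step.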